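Start with the groups you can read off this drawing: `O=C1CC[N+:2](=[CH2:9])[N-:1]1.C[Se][CH:5]=[CH2:6]>>C[Se][C@H:5]1[CH2:9][N:2]2CCC(=O)[N:1]2[CH2:6]1`. The step drawn here, read from left to right, is a 1,3-dipolar cycloaddition of an azomethine imine to an alkene. What sits at the reacting atoms of `[CH2:9]=[N+:2]1CCC(=O)[N-:1]1`? N1 carries the formal negative charge and is bonded to the carbonyl carbon of a five-membered ring; its ring neighbour N2 carries the formal positive charge and holds C9, an exocyclic methylene end, by a double bond. Two methylene groups link the carbonyl carbon to N2. And in `[CH2:6]=[CH:5][Se]C`? C5 bears the methylseleno group and one hydrogen, C6 is a methylene end, and a double bond joins the two. Which bonds change? Two bonds form: C9-C5 and N1-C6. C9-N2 drops to a single bond, and C5-C6 drops to a single bond. What is new in `C[Se][C@H:5]1[CH2:9][N:2]2CCC(=O)[N:1]2[CH2:6]1`? A new five-membered ring of N1, N2, C9, C5 and C6 shares the nitrogen-nitrogen bond with the ring of the reactant, and both formal charges are gone. C5 is a stereocentre, bearing hydrogen, the methylseleno group and two ring carbons. Both barriers are electronic energies in the gas phase, counted from the separated molecules, on geometries from B3LYP-D3(BJ)/def2-SVP. The path computed for this step runs through the exo saddle point, though the endo one is lower in energy. This step's barrier is 7.8 kcal/mol at B3LYP-D3(BJ)/def2-SVP and 12.3 kcal/mol at B3LYP-D3(BJ)/def2-TZVP: it moves by +4.5 kcal/mol. In its class the 339 steps computed alike have a median move of +4.9 kcal/mol; eight of ten moves range from +3.8 kcal/mol to +6.1 kcal/mol: this step lies inside that span. For a next step computed alike, put the B3LYP-D3(BJ)/def2-TZVP barrier at the B3LYP-D3(BJ)/def2-SVP barrier plus the class's median, allowance 1.2 kcal/mol: the sum lay that near in eight of ten or more of the steps counted. By themselves this step's two barriers differ by 4.5 kcal/mol; adding the median gives 12.7 kcal/mol and leaves 0.4 kcal/mol: within the allowance. This step belongs to the 339 steps counted.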